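On seeing `[H]/N=C(/C[C:5]#[N:1])[CH:9](C)[OH:4]` beside `[H]/N=C(/C/[CH:5]=[N:1]/[H])[C:9](C)=[O:4]`, the forecaster thought of a double hydrogen transfer inside one molecule. The drawn structures give the bookkeeping. H9 sits on C9, the carbon that also carries the methyl group and the hydroxyl oxygen O4. H4 sits on O4. In the product the former H9 is found on C5 and the former H4 on N1, the two atoms of the cyano group. Thus C9-H9 breaks and C5-H9 forms. Likewise O4-H4 breaks and N1-H4 forms. What was an alcohol carbon ends as a ketone carbon, and the cyano group ends as an imine.

How high would the climb be? The forecaster reasoned that a cyano carbon should take up a hydride-like hydrogen only reluctantly. It reasoned that the cyano nitrogen would be a weak base, so that the proton's move should meet resistance too. The forecaster pictured a cyclic arrangement that would be roomy and flexible, and it thought that the two transfers would therefore lack preorganisation. The forecaster judged that the methyl group and the neighbouring imine carbon should give some support to positive character on C9 (mistakenly in the case of the imine carbon, which withdraws electrons). The barrier was expected to be demanding all the same.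

What should the saddle point look like? The forecaster expected the hydride-like move off C9 to be the more stretched coordinate, and it expected the proton on O4 to have moved away from its oxygen by a smaller amount. As a whole, the structure should lie in the middle of the path.

What has to be known now is where the two hydrogens are at the top. In the optimised structure the reacting atoms form a ring of six atoms, and the path runs in one stage. The carbon-bound hydrogen starts with C9-H9 at 1.11 Å at the reactant end of the path, and the saddle point has C9-H9 at 1.37 Å at the transition state. The forecast of 1.38 Å for C9-H9 was 0.01 Å too long, which counts as a hit. Its new partner is found with C5-H9 at 1.34 Å, to be set beside C5-H9 at 1.11 Å at the product end of the path.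

And the proton? The hydroxyl group begins with O4-H4 at 0.97 Å at the reactant end of the path; at the top the calculation finds O4-H4 at 1.41 Å at the transition state. On this second length, the forecast of 1.20 Å for O4-H4 was 0.21 Å too short. On the nitrogen side stands N1-H4 at 1.18 Å, against N1-H4 at 1.03 Å at the product end of the path.

Lengths alone do not say how much bonding remains, and for that a convention is needed: charges are IAO charges and bond orders are Wiberg bond orders in the IAO basis, at B3LYP-D3(BJ)/def2-SVP. For the hydrogen between the two carbons, C9-H9 has made 54% of its change in bond order at the transition state, and C5-H9 has made 49% of its change in bond order. For the one between oxygen and nitrogen, O4-H4 has made 64% of its change in bond order, and N1-H4 has made 63% of its change in bond order. The two heavy-atom bonds of the ring show a C9-O4 bond order of 1.36 and a C5-N1 bond order of 2.24. Does charge move on C9? The computed values are 0.08 e on C9 at the reactant end of the path and 0.22 e on C9 at the transition state. Where on the path does all this put the saddle point? Averaged, the four forming and breaking bonds have made 57% of their change in bond order on average. As to position, the blind forecast that the transition state would be central holds: the transition state is central.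

There remains the energy, and here too the terms come before the number: unless something else is named, an energy here is an electronic energy at M06-2X/def2-TZVP on geometries from B3LYP-D3(BJ)/def2-SVP in the gas phase, and a barrier is counted from the minimum at the reactant end of the path. Between the two ends the computation yields a 9.0 kcal/mol reaction energy in electronic energy between the minima at the two ends of the path at M06-2X/def2-TZVP//B3LYP-D3(BJ)/def2-SVP in the gas phase. The climb itself comes out as a barrier of 80.8 kcal/mol in electronic energy above the minimum at the reactant end of the path at M06-2X/def2-TZVP//B3LYP-D3(BJ)/def2-SVP in the gas phase. Against that figure, the blind forecast of 42.0 kcal/mol for the barrier in electronic energy above the minimum at the reactant end of the path at M06-2X/def2-TZVP//B3LYP-D3(BJ)/def2-SVP in the gas phase was 38.8 kcal/mol too low.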